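The forecaster saw the drawn structures, the list of bonds that change, and the level and medium asked for; it saw nothing of what the calculation produced. The reactant is `C=[CH:5]/[N:4]=[C:3](/N)[NH:8]O`. In it C3 carries an amino group, is bonded to the hydroxyamino nitrogen N8 and is doubly bonded to N4, and N4 is in turn attached to the vinyl carbon C5. The products are `N[C:3]#[N:4]` and `C=[CH:5][NH:8]O`. To get there, N8-C5 forms, C5-N4 breaks and N8-C3 breaks, and the reacting atoms C5, N4, C3 and N8 make up a ring of four atoms at the transition state.

The forecaster reasoned that a four-centre shift of this kind should be costly, because two sigma bonds would have to give way at once while the new bond and the new pi system were only partly in place. It reasoned that the small ring would allow only poor overlap between the migrating nitrogen and C5. The forecaster thought that the amino group on C3 and the hydroxyl group on N8 would help somewhat, but that they would open no polarised route and no stabilised intermediate. A high barrier was therefore expected. The forecaster pictured both breaking bonds as stretched well beyond their normal lengths yet still unsevered, and it expected C5-N4 to be the more elongated of the two. With the two breaking bonds and the new bond all thought to be partway through their change, the transition state was expected to lie in the middle of the path.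

The geometry comes before the energy. For the bond between the vinyl carbon and the imine nitrogen, the optimised structures have C5-N4 at 1.38 Å at the reactant end of the path and C5-N4 at 1.88 Å at the transition state. The forecast of 2.08 Å for C5-N4 was 0.20 Å too long. The bond from the hydroxyamino nitrogen to the central carbon starts with N8-C3 at 1.39 Å at the reactant end of the path and reaches the saddle point with N8-C3 at 1.50 Å at the transition state. On this second distance, the forecast of 1.95 Å for N8-C3 was 0.45 Å too long. The new bond appears at the saddle point as N8-C5 at 1.67 Å, and the structure there has a single imaginary frequency of 561i cm-1.

The cost of reaching that structure needs a convention: barriers are counted from the minimum at the reactant end of the path; unless something else is named they are given in electronic energy, in the gas phase, at ωB97M-V/def2-TZVP//B3LYP-D3(BJ)/def2-SVP. The climb from the reactant comes out as an 80.1 kcal/mol barrier in electronic energy above the minimum at the reactant end of the path at ωB97M-V/def2-TZVP//B3LYP-D3(BJ)/def2-SVP in the gas phase. As to its height, the blind forecast of 46.0 kcal/mol for the barrier in electronic energy above the minimum at the reactant end of the path at ωB97M-V/def2-TZVP//B3LYP-D3(BJ)/def2-SVP in the gas phase was 34.1 kcal/mol too low.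

What remains is where on the path the saddle point lies, and this is read from bond orders; charges are IAO charges and bond orders are Wiberg bond orders in the IAO basis, at B3LYP-D3(BJ)/def2-SVP. In the calculation, N8-C5 has covered 62% of the way to its product bond order at the transition state, and C5-N4 has covered 56% of the way to its product bond order. For the third bond, N8-C3 has covered 25% of the way to its product bond order. On average the three forming and breaking bonds stand at 48% of their change in bond order. Regarding the location of the saddle point, the blind forecast that the transition state would be central holds: the transition state is central.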